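In `C1CC1[N+:7](=[CH2:6])[O-:1].N#CC[N:3]=[CH2:4]>>N#CC[N:3]1[O:1][N:7](C2CC2)[CH2:6][CH2:4]1`, the nitrone `[CH2:6]=[N+:7]([O-:1])C1CC1` carries a cyclopropyl group on its middle atom N7, which is also bonded to the oxygen O1 and the methylene end C6, and the imine `[CH2:4]=[N:3]CC#N` carries a cyanomethyl group on N3, whose double bond runs to the methylene end C4. As drawn, from left to right, this step is a 1,3-dipolar cycloaddition of a nitrone to an imine. This way round is one of two ways in which these two partners could add; calculation alone does not settle which way such partners take in an experiment. C6 and C4 each carry two hydrogens. The cyano group stands one carbon away from N3, and the three-membered ring is bonded to N7 through one of its carbons. As drawn, N7 bears the formal positive charge and O1 the formal negative charge. Two bonds form: C6-C4 joins the two methylene ends, and O1-N3 joins the oxygen of the nitrone to the nitrogen of the imine. C6-N7 drops to a single bond, and C4-N3 drops to a single bond. The product `N#CC[N:3]1[CH2:4][CH2:6][N:7](C2CC2)[O:1]1` holds a new five-membered ring, in which O1 links the two nitrogens: N3 now bears O1, C4 and the cyanomethyl group, and N7 bears O1, C6 and the cyclopropyl group. Electronic energies in the gas phase, barriers from the separated molecules; both levels on geometries from B3LYP-D3(BJ)/def2-SVP. The path computed for this step runs through the endo saddle point. 24.2 kcal/mol at M06-2X/def2-TZVP, 23.2 kcal/mol at ωB97M-V/def2-TZVP: this step's barrier moves by -1.0 kcal/mol between the two. Among the 65 steps of its class computed alike the median move is -0.7 kcal/mol; between -1.1 kcal/mol and -0.3 kcal/mol lie eight of ten: this step lies inside that span. The ωB97M-V/def2-TZVP barrier of a next step computed alike is estimated from its M06-2X/def2-TZVP barrier by adding the class's median, and 0.4 kcal/mol is the allowance: in eight of ten cases or more a counted step stayed within the allowance. Left as it stands, this step's 24.2 kcal/mol at M06-2X/def2-TZVP lies 1.0 kcal/mol from its barrier at ωB97M-V/def2-TZVP; adding the median gives 23.5 kcal/mol and leaves 0.3 kcal/mol: within the allowance. This step does not belong to the 65 steps counted.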